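Which bonds have to change in `N#C[C:4]1=[C:11](C#N)[C@@:3]2(C3CC3)[CH:9]=[CH:7][C@@H:1]1[CH2:8][CH2:5]2>>N#C[c:4]1[c:11](C#N)[c:3](C2CC2)[cH:9][cH:7][cH:1]1.[CH2:8]=[CH2:5]`, and how far does the barrier of this step depend on the kind of calculation?

Two bonds have to break, C3-C5 and C1-C8, and no bond between separate atoms has to be made: every other change is a change of order between atoms already joined. As drawn, from left to right, this step is a retro-Diels-Alder loss of an alkene from a bicyclooctadiene to an arene.

Look at the reactant `N#C[C:4]1=[C:11](C#N)[C@@:3]2(C3CC3)[CH:9]=[CH:7][C@@H:1]1[CH2:8][CH2:5]2` as drawn. It has two bridgehead carbons, C1 and C3, joined by three bridges of two carbons each. One bridge is the pair C4 and C11, joined by a double bond, and each of these two atoms carries a cyano group. The second bridge is the pair C7 and C9, also joined by a double bond, and each of these atoms bears a hydrogen. The third is the pair C8 and C5, two methylene carbons joined by a single bond, with C8 attached to C1 and C5 attached to C3. Bridgehead C1 bears a hydrogen, and bridgehead C3 bears a cyclopropyl group. C3 is also bonded to C11 and C9, and C1 to C4 and C7. Each ring of the cage has six members as drawn.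

With C3-C5 and C1-C8 broken, the pair C8 and C5 leaves as ethylene, `[CH2:8]=[CH2:5]`, and C8-C5 rises to a double bond. C3-C11, C3-C9, C4-C1 and C1-C7 gain double-bond character, and C11-C4 and C7-C9, the two double bonds of the reactant, become bonds of the new ring. What is new in `N#C[c:4]1[cH:1][cH:7][cH:9][c:3](C2CC2)[c:11]1C#N` is that arene ring of six carbons, with the two cyano groups on the neighbouring atoms C4 and C11 and the cyclopropyl group on C3.

The geometries come from B3LYP-D3(BJ)/def2-SVP; the barriers, electronic energies in the gas phase, count from the reactant at its lowest located minimum. At B3LYP-D3(BJ)/def2-SVP this step's barrier is 28.2 kcal/mol, at ωB97M-V/def2-TZVP 34.7 kcal/mol: a move by +6.5 kcal/mol. Eight of ten of the 112 steps of its class computed alike show a move between +5.8 kcal/mol and +7.9 kcal/mol, with a median of +6.6 kcal/mol: this step lies inside that span. The barrier at B3LYP-D3(BJ)/def2-SVP with the class's median added came within 1.3 kcal/mol of the barrier at ωB97M-V/def2-TZVP in eight of ten or more of these steps: allow for as much on a next step of the class. On this step itself 28.2 kcal/mol with the median added gives 34.8 kcal/mol, 0.1 kcal/mol from the 34.7 kcal/mol at ωB97M-V/def2-TZVP: within that allowance; with nothing added the two barriers lie 6.5 kcal/mol apart; this step is itself among the 112 steps counted.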